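`CC(=O)/[CH:7]=[N+:1](/C)[CH2-:4].N#C/[CH:3]=[CH:9]\C#N`

Two bonds have to be made and none has to be broken outright in this step: C7-C3 and C4-C9 are the new bonds in `CC(=O)/[CH:7]=[N+:1](/C)[CH2-:4].N#C/[CH:3]=[CH:9]\C#N>>CC(=O)[C@H:7]1[N:1](C)[CH2:4][C@@H:9](C#N)[C@H:3]1C#N`. C3-C9 is drawn as a double bond on the left and drops to a single bond on the right, as does N1-C7.

Read the left side atom by atom. The azomethine ylide `[CH2-:4]/[N+:1](C)=[CH:7]\C(C)=O` has N1 with a formal plus charge and a methyl group, C4 as a methylene end with a formal minus charge, and C7 bearing the acetyl group. The alkene `N#C/[CH:3]=[CH:9]\C#N` has C3 and C9, each with a cyano group. The new bonds join the two ends of the ylide, C7 and C4, to the two alkene carbons, C3 and C9. The product `CC(=O)[C@@H:7]1[C@H:3](C#N)[C@H:9](C#N)[CH2:4][N:1]1C` has a five-membered ring. Going round it, the atoms are N1, C7, C3, C9 and C4, with the acetyl group on C7, a cyano group each on C3 and C9, and the methyl group still on N1.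

As drawn, from left to right, this step is a 1,3-dipolar cycloaddition of an azomethine ylide to an alkene.

The transition state followed in this step is exo, with the acetyl carbonyl group s-cis to the N1-C7 double bond. That much can be taken from the drawing and the shape. The rest has to be asked one item at a time. How high is the transition state? Where on the path does it lie? And do the two new bonds change in one stage, or one after the other? Each of these has to be answered by a number from the calculation.

The terms come next. The level is B3LYP-D3(BJ)/def2-SVP in the gas phase and the energies are given in electronic energy, unless something else is named; a barrier is counted from the complex of the two partners. Bond orders are Wiberg bond orders in the IAO basis.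

A path needs a place to be measured from. What has to be known there is the distance across each pair of carbons that are to be joined, and the bond order between them. In the calculation, at 1% of the stretch of the path in which the bonds change the electronic energy at B3LYP-D3(BJ)/def2-SVP in the gas phase is 0.8 kcal/mol above the complex of the two partners, with C7-C3 at 2.76 Å (bond order 0.11), C4-C9 at 2.64 Å (0.12).

Now the top of the climb: how high does it stand? The calculation finds a 2.7 kcal/mol barrier in electronic energy above the complex of the two partners at B3LYP-D3(BJ)/def2-SVP in the gas phase. Beside it stands a 3.6 kcal/mol barrier in electronic energy above the complex of the two partners at ωB97M-V/def2-TZVP//B3LYP-D3(BJ)/def2-SVP in the gas phase.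

And where does that top stand on the stretch? The transition state lies at 30% of the stretch of the path in which the bonds change. Is that place early or late, once the bonds themselves are consulted? Judged by how far the bond changes have come, the transition state is early. A claim of that kind has to be checked against the atoms. Look again at the same two pairs of carbons, now at the saddle point. At 30% of the stretch of the path in which the bonds change the electronic energy at B3LYP-D3(BJ)/def2-SVP in the gas phase is 2.7 kcal/mol above the complex of the two partners, with C7-C3 at 2.51 Å (bond order 0.24), C4-C9 at 2.26 Å (0.33). At 30% of that stretch the path is not yet at its end: the energy there lies 36.5 kcal/mol above the minimum at the product end of the path. Over the path as a whole there is a reaction energy in electronic energy between the minima at the two ends of the path at B3LYP-D3(BJ)/def2-SVP in the gas phase that comes to -33.8 kcal/mol.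

And do the two new bonds change in one stage, or one after the other? Along the path the bonds change in one stage. What remains to be known is where each new bond stands on the stretch, taken one at a time. For the bond at the carbon with the acetyl group, C7-C3 reaches half of its change at 61% of the stretch of the path in which the bonds change. For the bond at the methylene carbon, C4-C9 reaches half of its change at 43% of that stretch. For steps of this kind the more reliable ωB97M-V/def2-TZVP puts the reaction energy about 9 kcal/mol lower than B3LYP-D3(BJ)/def2-SVP does, which would make it about -43 kcal/mol for this step.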